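In `CCOC(=O)[C:3]1=[C:9](C(=O)OC)[CH2:8][N:4]=[N:2][CH2:1]1>>CCOC(=O)[C:3]([C:9](C(=O)OC)=[CH2:8])=[CH2:1].[N:4]#[N:2]`, the reacting carbons C1 and C8 are methylene groups, and their ring neighbours C3 and C9 carry the ester groups, an ethyl ester on C3 and a methyl ester on C9. As drawn, from left to right, this step is a retro-Diels-Alder loss of dinitrogen from a 3,6-dihydropyridazine to a diene. The reactant is one molecule, a six-membered ring of four carbon atoms and two adjacent nitrogen atoms. Within that ring, a double bond joins N2 to N4 and another joins C3 to C9, while C1 links N2 to C3 and C8 links N4 to C9. The ethyl and methyl esters differ, so C1 and C8 are not equivalent as drawn. The product side holds two separate molecules. One is the open-chain diene, a chain of four carbon atoms running C1, C3, C9, C8, with methylene ends at C1 and C8 and the ester groups on the inner carbons C3 and C9. The other is dinitrogen, which consists of N2 and N4 alone. Two bonds break, C8-N4 and C1-N2, and these are the only links between the nitrogen atoms and the carbon chain. No atom gains a new neighbour: each new bond is an added bond between atoms already joined. C8-C9 rises to a double bond, and C3-C1 rises to a double bond. C9-C3 drops to a single bond and now links the two double bonds of the diene. N2-N4, drawn double in the ring, is drawn triple in dinitrogen. The comparison is of electronic energies in the gas phase; the geometries come from B3LYP-D3(BJ)/def2-SVP and stay the same at both levels; reaction energies are differences between the separate, relaxed molecules of the two sides. From B3LYP/def2-SVP to B3LYP-D3(BJ)/def2-SVP this step's reaction energy goes from -34.2 kcal/mol to -31.1 kcal/mol; the shift is +3.1 kcal/mol. In this class, with 345 steps counted, the median shift is +3.9 kcal/mol and eight of ten fall between +3.3 kcal/mol and +5.6 kcal/mol; among those counted, this step lies under that span. For a further step of this class, the reaction energy at B3LYP-D3(BJ)/def2-SVP is estimated as the one at B3LYP/def2-SVP plus 3.9 kcal/mol, give or take 1.7 kcal/mol, that span's farthest reach from its median; what the margin covers is the shift's spread among the counted steps, not the error of either level. On this step: -34.2 kcal/mol plus 3.9 kcal/mol gives -30.3 kcal/mol; the value computed at B3LYP-D3(BJ)/def2-SVP is -31.1 kcal/mol; the two values lie 0.8 kcal/mol apart, inside the margin; since the margin is the span's longer side, a step beyond the end nearer the median can still lie inside it. For steps of this kind the more reliable ωB97M-V/def2-TZVP puts the reaction energy about 5 kcal/mol lower than B3LYP-D3(BJ)/def2-SVP does, which would make it about -36 kcal/mol for this step.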